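`[H]/[N:9]=[C:6](C)\[C:3](C)=[C:8](/C)O`

Look at the ring of four reacting atoms at the saddle point, C3, C8, C6 and N9, in this reaction: `[H]/[N:9]=[C:6](C)\[C:3](C)=[C:8](/C)O>>C[C@:6]12[NH:9][C@@:3]1(C)[C@:8]2(C)O`. What changes in this step is this: a carbon-carbon bond forms, a carbon-nitrogen bond forms, a carbon-carbon double bond becomes a single bond and a carbon-nitrogen double bond becomes a single bond; the class of this step holds steps that start from one molecule, taken from a public data set and computed anew, that share one pattern of such changes with it. For the class it counts which bonds change and which of them share an atom, nothing else in the molecule; no member has more than 9 non-hydrogen atoms.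

What do you have at the start? One open-chain molecule, whose backbone of heavy atoms runs N9, C6, C3, C8. N9 bears a hydrogen and is double-bonded to C6, and that end of the chain is an imine. C3 is double-bonded to C8, and C8 bears a hydroxyl group and a methyl group, and that end is an enol. C6 and C3 each bear a methyl group, and a single bond joins them.

Which bonds change? C8-C6 forms and C3-N9 forms: each end atom of the backbone bonds to the inner carbon that is not its neighbour. C8-C3 drops to a single bond, and C6-N9 drops to a single bond.

What is new in the product? Two three-membered rings share the edge between C3 and C6: an aziridine ring of C3, C6 and N9, and a cyclopropane ring of C3, C6 and C8. N9 now bears its hydrogen and two single bonds to carbon, C3 and C6 each bear a methyl group and three ring bonds, and C8 is a ring carbon bearing the hydroxyl and methyl groups.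

Measured from the minimum at the reactant end of the path, the two barriers share one level, B3LYP-D3(BJ)/def2-SVP in the gas phase, which also gave geometries and harmonic frequencies; in this class one molecule passes through the saddle point. To the electronic barrier is added the change in zero-point energy, the energy that a molecule's vibrations keep even at absolute zero. -2.7 kcal/mol: that is the correction of this step, whose barrier is 92.0 kcal/mol in electronic energy and 89.3 kcal/mol with zero-point energy. Four in five of 77 counted steps of the class show a correction from -2.8 kcal/mol to -0.5 kcal/mol, median -1.9 kcal/mol; this step's correction lies inside that range. For a further step of the class: its electronic barrier less 1.9 kcal/mol, margin 1.4 kcal/mol: enough in at least four of five counted steps. Checked on this step itself: 90.1 kcal/mol from the rule, 89.3 kcal/mol from the calculation, a distance of 0.8 kcal/mol, inside the margin.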